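`CC(C)(C)c1cc[n:1]cc1.[CH2:3]1[O:5][O:2]1`

Bonds to track: N1-O5, O5-O2 and O5-C3, all in this step: `CC(C)(C)c1cc[n:1]cc1.[CH2:3]1[O:5][O:2]1>>CC(C)(C)c1cc[n+:1]([O-:5])cc1.[CH2:3]=[O:2]`. The step drawn here, read from left to right, is an oxidation of a pyridine at nitrogen to its N-oxide by a dioxirane. Left side, the pyridine: `CC(C)(C)c1cc[n:1]cc1`, a six-membered ring with one nitrogen and a tert-butyl group on the ring carbon opposite that nitrogen. N1 is that ring nitrogen, bonded to two ring carbons, each of which carries a hydrogen; N1 has no formal charge and no substituent. The partner is the dioxirane `[CH2:3]1[O:5][O:2]1`, a three-membered ring of one carbon and two oxygens. In it, C3 is a methylene carbon bonded to both O2 and O5, and O5 is bonded to O2. Right side: `CC(C)(C)c1cc[n+:1]([O-:5])cc1` is the pyridine with an oxygen on its nitrogen, and `[CH2:3]=[O:2]` is formaldehyde. N1-O5 forms: O5 passes from the dioxirane to N1, and on the product side N1 carries a formal plus charge and O5 a formal minus charge. O5-O2 breaks and O5-C3 breaks, which leaves no dioxirane ring. O2-C3 rises to a double bond, and that carbon-oxygen pair is the formaldehyde. A reaction energy is the difference between the separate, relaxed molecules of the two sides; one set of geometries, optimised at B3LYP-D3(BJ)/def2-SVP, serves both levels; all energies are electronic energies in the gas phase. For this step the calculation gives a reaction energy of -34.2 kcal/mol at B3LYP-D3(BJ)/def2-SVP and of -27.1 kcal/mol at ωB97M-V/def2-TZVP: a shift of +7.1 kcal/mol. Over 36 counted steps of this class, shifts run from +6.2 kcal/mol to +7.7 kcal/mol in eight cases of ten, with a median of +6.8 kcal/mol; this step, not one of those counted, lies inside that span. On a further step of the class, its reaction energy at B3LYP-D3(BJ)/def2-SVP plus 6.8 kcal/mol stands for the one at ωB97M-V/def2-TZVP, allowing 0.9 kcal/mol (how far that span reaches from its median); such a margin covers the move from one level to the other and says nothing of the error left at the second. This step by the rule: -34.2 kcal/mol plus 6.8 kcal/mol comes to -27.4 kcal/mol; the calculation at ωB97M-V/def2-TZVP has -27.1 kcal/mol; the two values lie 0.3 kcal/mol apart, inside the margin; without the median shift the two values lie 7.1 kcal/mol apart.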